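I start with what is drawn. One partner is `O=CO`, labelled `O[CH:4]=[O:1]`. C4 carries a hydrogen, a hydroxyl group and the doubly bonded O1. The other partner is `C/C=C(/C)N`, labelled `C/[CH:9]=[C:3](/C)N`. C3 carries an amino group and a methyl group. C9 carries a methyl group and a hydrogen. The product is `CC1OC(O)C1(C)N`. It holds a ring of four atoms, three carbons and one oxygen.

Now the bonds. C3-C4 forms. C9-O1 forms. C3-C9 drops to a single bond. C4-O1 drops to a single bond. Nothing breaks outright. The reacting atoms make a ring of four atoms at the transition state.

What would one expect from the structures alone? The forecaster reasoned that the whole cost should lie in distorting two pi systems and pressing them against each other. It reasoned that the amino group would push electron density onto C9, so that C9 would be the nucleophilic end and C3 the other. The forecaster thought C4 to be the electrophilic end of the acid and O1 its nucleophilic end. The new bonds would then join like with like, a mismatch in the forecaster's view. The forecaster argued that this mismatch should deny the path the help of charge separation, and that the barrier should be costly for that reason. On the sequence, the forecaster judged C4 the more polarisable centre, and it reasoned that the hydroxyl group could take up some charge, so that C3-C4 would change before C9-O1. The forecaster pictured both partners as much distorted on the way to the small ring, so the transition state should be central. It expected no plateau, so the path should run in one stage.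

Now I walk the path. Two conventions come in here: what follows is electronic energy at B3LYP-D3(BJ)/def2-SVP in the gas phase wherever nothing else is named, with each barrier counted from the complex of the two partners. Also, bond orders are Wiberg bond orders in the IAO basis and charges are IAO charges.

I go to the top of the path and look at the two new contacts. 46% into the stretch of the path in which the bonds change, the electronic energy at B3LYP-D3(BJ)/def2-SVP in the gas phase stands at 65.3 kcal/mol above the complex of the two partners; C3-C4 is 1.82 Å long (bond order 0.54), C9-O1 is 2.13 Å long (0.29). That is the saddle point, and the calculation finds there a barrier in electronic energy above the complex of the two partners at B3LYP-D3(BJ)/def2-SVP in the gas phase that comes to 65.3 kcal/mol. Beside it I set a barrier in electronic energy above the complex of the two partners at ωB97M-V/def2-TZVP//B3LYP-D3(BJ)/def2-SVP in the gas phase that comes to 63.0 kcal/mol. On the height: the blind forecast of 38.0 kcal/mol for the barrier in electronic energy above the complex of the two partners at B3LYP-D3(BJ)/def2-SVP in the gas phase lies 27.3 kcal/mol under the calculated value.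

Where on the path does this top lie? The blind forecast that the transition state would be central holds: judged by how far the bond changes have come, the transition state is central.

Next I ask about the two new bonds relative to one another. As to their sequence, the forecast that C3-C4 would change before C9-O1 along the path has the numbers leaning in its favour: they put C3-C4 ahead, though not by enough on every measure for a firm call.

Then I look at the product end, at the same two bonds in the closing ring. 99% into the stretch of the path in which the bonds change, the electronic energy at B3LYP-D3(BJ)/def2-SVP in the gas phase stands at 28.3 kcal/mol above the complex of the two partners; C3-C4 is 1.56 Å long (bond order 0.90), C9-O1 is 1.63 Å long (0.84).

What remains is the shape of the whole course, and here the blind forecast that the path would run in one stage holds: along the path the bonds change in one stage.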